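Start with the drawing: `COc1ccccc1[S@:8](=O)[O:6][CH2:2][C:7](C)=[CH2:9]>>COc1ccccc1[S:8](=O)([CH2:9][C:7](C)=[CH2:2])=[O:6]`. On the left, S8 carries a benzene ring with a methoxy group on the ring carbon next to the sulfur-bearing one, a doubly bonded oxygen, and O6. O6 sits on the methylene carbon C2, and C2 sits on C7, which bears a methyl group and a double bond to the methylene end C9.

What has to change? C9-S8 forms and C2-O6 breaks. C7-C2 rises to a double bond, C9-C7 drops to a single bond, and O6-S8 rises to a double bond. As drawn, from left to right, this step is a [2,3] rearrangement of an allyl sulfinate to an allyl sulfone.

A careful reader asks next what structures any energy rests on. The saddle point and the minima on both sides were optimised at B3LYP-D3(BJ)/def2-SVP in the gas phase, and at that saddle point the reacting atoms form a ring of five atoms. Each other level named below is a single point on those geometries. How high is the barrier where the geometries were found? And what does each single point report for the same structures?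

The setting, unless another is named: electronic energy, B3LYP-D3(BJ)/def2-SVP, the gas phase, with a barrier measured from the reactant at its lowest located minimum. For the optimised structures, the calculation finds a barrier that comes to 38.7 kcal/mol above the reactant at its lowest located minimum, in electronic energy at B3LYP-D3(BJ)/def2-SVP in the gas phase. The first single point brings a barrier that comes to 41.2 kcal/mol above the reactant at its lowest located minimum, in electronic energy at M06-2X/def2-TZVP//B3LYP-D3(BJ)/def2-SVP in the gas phase. The second single point brings a barrier that comes to 42.4 kcal/mol above the reactant at its lowest located minimum, in electronic energy at ωB97X-D/6-311+G(d,p)//B3LYP-D3(BJ)/def2-SVP in the gas phase.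

A barrier leaves open where the step ends. Where does the sulfone product lie against the allyl sulfinate? The optimised minima give a reaction energy that comes to 3.4 kcal/mol between the reactant and the product, each at its lowest located minimum, in electronic energy at B3LYP-D3(BJ)/def2-SVP in the gas phase. The first single point yields a reaction energy that comes to -7.3 kcal/mol between the reactant and the product, each at its lowest located minimum, in electronic energy at M06-2X/def2-TZVP//B3LYP-D3(BJ)/def2-SVP in the gas phase. The second yields a reaction energy that comes to -1.1 kcal/mol between the reactant and the product, each at its lowest located minimum, in electronic energy at ωB97X-D/6-311+G(d,p)//B3LYP-D3(BJ)/def2-SVP in the gas phase.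

One question remains: how large is each shift in the barrier against the level of the geometries? Taking the single points in the same order, in electronic energy in the gas phase, the change from B3LYP-D3(BJ)/def2-SVP to M06-2X/def2-TZVP//B3LYP-D3(BJ)/def2-SVP raises the barrier, counted from the reactant at its lowest located minimum, by 2.5 kcal/mol. For the second single point, in electronic energy in the gas phase, the change from B3LYP-D3(BJ)/def2-SVP to ωB97X-D/6-311+G(d,p)//B3LYP-D3(BJ)/def2-SVP raises the barrier, counted from the reactant at its lowest located minimum, by 3.7 kcal/mol.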